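In `[CH:8]#[N+:4][NH-:9].CC(=O)C1=CC(=O)[CH:5]=[CH:3]C1=O>>CC(=O)C1=CC(=O)[C@H:5]2[NH:9][N:4]=[CH:8][C@H:3]2C1=O`, two bonds have to be made, C8-C3 and N9-C5, and none has to be broken outright. The step drawn here, read from left to right, is a 1,3-dipolar cycloaddition of a nitrile imine to an alkene. The nitrile imine `[CH:8]#[N+:4][NH-:9]` is an open chain of three heavy atoms. C8, at one end, bears one hydrogen and is joined to N4 by a triple bond. N4, in the middle, carries the formal positive charge and bears no hydrogen. N9, at the other end, carries the formal negative charge, bears one hydrogen and is joined to N4 by a single bond. No further substituent stands on this chain. The alkene `CC(=O)C1=CC(=O)[CH:5]=[CH:3]C1=O` is a quinone: a six-membered carbon ring with two ring carbonyl groups opposite each other and an acetyl group on one ring carbon. That carbon is double-bonded to a neighbouring ring carbon, which bears one hydrogen and takes no part in the reaction. The reacting double bond is C3-C5, and each of its carbons bears one hydrogen. C3 is bonded to the ring carbonyl carbon next to the acetyl-bearing carbon, and C5 is bonded to the other ring carbonyl carbon. The two alkene carbons are therefore inequivalent as drawn. C8 bonds to C3, and N9 bonds to C5. C8-N4 drops from a triple to a double bond, and C3-C5 drops to a single bond. New in the product is a five-membered ring of C3, C8, N4, N9 and C5, fused to the six-membered ring at C3-C5; N4 and N9 now carry no formal charge, and C3 and C5 are stereocentres. Barriers from the complex of the two partners, in electronic energy, in the gas phase, on geometries optimised at B3LYP-D3(BJ)/def2-SVP. From the separated molecules this step's barrier at M06-2X/def2-TZVP reads 1.1 kcal/mol; they first bind to a complex 8.0 kcal/mol below them, and from that complex the barriers here are counted. This step's barrier reads 9.1 kcal/mol at M06-2X/def2-TZVP and 7.8 kcal/mol at ωB97M-V/def2-TZVP, a move by -1.3 kcal/mol. The 285 steps of its class computed alike show -1.0 kcal/mol in the median for that change, eight of ten between -1.4 kcal/mol and -0.5 kcal/mol: this step lies inside that span. The barrier at M06-2X/def2-TZVP with the class's median added came within 0.5 kcal/mol of the barrier at ωB97M-V/def2-TZVP in eight of ten or more of these steps: allow for as much on a next step of the class. For this step the sum is 8.1 kcal/mol and the barrier at ωB97M-V/def2-TZVP 7.8 kcal/mol: 0.3 kcal/mol apart, within the allowance; taken as it is, the barrier at M06-2X/def2-TZVP misses that at ωB97M-V/def2-TZVP by 1.3 kcal/mol; this step is itself among the 285 steps counted.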